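The question is which bonds change in the step `C/[N:7]=[CH:4]/[CH:9]=[CH:2]\[O:8][C:1](=O)C1OCCO1>>C[N:7](/[CH:4]=[CH:9]\[CH:2]=[O:8])[C:1](=O)C1OCCO1`, and what its barrier comes to. The reactant `C/[N:7]=[CH:4]/[CH:9]=[CH:2]\[O:8][C:1](=O)C1OCCO1` is an enol ester: O8 stands on C2 and carries the acyl carbon C1. C1 bears a carbonyl oxygen and a ring carbon. That ring carbon is a member of a five-membered ring, and both ring oxygens are bonded to it. At the other end of the chain, N7 bears a methyl group and is double-bonded to C4, an imine nitrogen. As drawn, from left to right, this step is a 1,5-shift of an acyl group from oxygen to nitrogen. The chain N7, C4, C9, C2, O8 links the two atoms between which C1 passes. N7-C1 forms and O8-C1 breaks. N7-C4 drops to a single bond, C4-C9 rises to a double bond, C9-C2 drops to a single bond and C2-O8 rises to a double bond. The product `C[N:7](/[CH:4]=[CH:9]\[CH:2]=[O:8])[C:1](=O)C1OCCO1` is an amide with C1 as its carbonyl carbon, and N7 carries the methyl group, C1 and C4. C2 is an aldehyde carbon, with O8 as its carbonyl oxygen. Every structure stays as optimised in the gas phase; a solvent model changes the energy alone; as its zero a barrier has the reactant at its lowest located minimum; one level serves throughout, B3LYP-D3(BJ)/def2-SVP, and the energies are electronic. This step's barrier stands at 7.4 kcal/mol in the gas phase and at 5.5 kcal/mol in a conductor-like polarizable continuum model of toluene, and the shift is -1.9 kcal/mol. Among the steps counted for the class, 155 in all, the shifts centre on a median of -0.9 kcal/mol, with eight of ten inside -1.5 kcal/mol to -0.2 kcal/mol; this step is one of the counted; it lies below that span. If a further step of this class is in question, to get the barrier in the conductor-like model of toluene, take 0.9 kcal/mol off the one in the gas phase, plus or minus 0.7 kcal/mol (so far does the span reach from its median); the margin tells how well the one medium's barrier can stand in for the other's, nothing on the continuum model's accuracy; more than half of the median shift is margin here (0.7 kcal/mol of 0.9 kcal/mol): the direction carries to a further step, the size much less so. This step's barrier by the rule is 7.4 kcal/mol less 0.9 kcal/mol, which is 6.5 kcal/mol; in the conductor-like model of toluene the calculation finds 5.5 kcal/mol; the gap, 1.0 kcal/mol, lies outside the margin; had nothing been taken off, 1.9 kcal/mol would lie between the two.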